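Notes to self on one group swapped in a nitrone cycloaddition. Start from the drawings: `COC(=O)C[N+:6](=[CH2:3])[O-:2].C1CC1[CH:9]=[CH2:4]>>COC(=O)C[N:6]1[CH2:3][CH2:4][C@@H:9](C2CC2)[O:2]1` for the cyclopropyl member and `COC(=O)C[N+:6](=[CH2:3])[O-:2].CC(=O)O[CH:9]=[CH2:4]>>COC(=O)C[N:6]1[CH2:3][CH2:4][C@@H:9](OC(C)=O)[O:2]1` for the acetoxy member. The dipole is the same molecule in both, `COC(=O)C[N+:6](=[CH2:3])[O-:2]`: C3 is a methylene end, O2 is the oxygen, and N6 between them carries a methylene with a methyl ester on it. The partner is `C1CC1[CH:9]=[CH2:4]` in one member and `CC(=O)O[CH:9]=[CH2:4]` in the other. C4 is a methylene end in both. C9 carries the group that varies: a cyclopropyl ring, bonded through carbon, or an acetoxy group, bonded through oxygen. So the change sits directly on an atom that gains a bond. Two bonds form, C3-C4 and O2-C9, and a ring of five atoms closes through N6. C3-N6 drops to a single bond, and C4-C9 drops to a single bond.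

What would a forecaster make of this from the structures alone? The forecaster reasoned that the oxygen on C9 should feed electron density into the alkene and enlarge the orbital coefficient on C4. It reasoned that the ester should make the nitrone somewhat electrophilic, and that an electron-rich alkene should pair well with it. The forecaster thought the oxygen should also stabilize partial positive charge building up at C9. The forecaster thought the cyclopropyl group should donate electron density too. The forecaster expected the acetoxy member to have the lower barrier, and it guessed a size for the gap.

Unless something else is named, an energy here is an electronic energy at ωB97M-V/def2-TZVP on geometries from B3LYP-D3(BJ)/def2-SVP in the gas phase and a barrier is counted from the separated molecules. On the order of the two barriers: the blind forecast that the acetoxy member would have the lower barrier holds: the barrier in electronic energy above the separated molecules at ωB97M-V/def2-TZVP//B3LYP-D3(BJ)/def2-SVP in the gas phase for the cyclopropyl member, 10.9 kcal/mol, is higher than that for the acetoxy member, 9.3 kcal/mol. In the calculation, the barrier in electronic energy above the separated molecules at ωB97M-V/def2-TZVP//B3LYP-D3(BJ)/def2-SVP in the gas phase of the acetoxy member lies 1.6 kcal/mol below that of the cyclopropyl member. The blind forecast of 2.0 kcal/mol for the gap by which the acetoxy member would lie below the other, both barriers taken in electronic energy above the separated molecules at ωB97M-V/def2-TZVP//B3LYP-D3(BJ)/def2-SVP in the gas phase, came out 0.4 kcal/mol too large, which counts as a hit.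

Now the transition states. The cyclopropyl member passes through an exo transition state with five reacting atoms in its ring, and the acetoxy member passes through an exo one of that ring size too. The group stands on C9. The next bond to ask about is O2-C9, and then C3-C4 at the methylene end. The bond orders are of Wiberg's kind, in the IAO basis, at B3LYP-D3(BJ)/def2-SVP. Bond by bond at the saddle point: the two members are about the same in the mean share of their change in bond order that the two forming bonds have made, the share of its change in bond order that C3-C4 has made, the share of its change in bond order that O2-C9 has made and the synchronicity, all at the transition state. As for the position along the path, the transition state is early in both members.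

The step ends at the ring products, `COC(=O)CN1CC[C@@H](C2CC2)O1` and `COC(=O)CN1CC[C@@H](OC(C)=O)O1`. For those two ends, the reaction energy in electronic energy between the separate, relaxed molecules of the two sides at ωB97M-V/def2-TZVP//B3LYP-D3(BJ)/def2-SVP in the gas phase for the acetoxy member, -42.8 kcal/mol, is lower than that for the cyclopropyl member, -37.5 kcal/mol. One more comparison from the optimised structures: the barrier in electronic energy above the separated molecules at B3LYP-D3(BJ)/def2-SVP in the gas phase for the cyclopropyl member, 4.8 kcal/mol, and that for the acetoxy member, 3.9 kcal/mol, are about the same.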